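How high is the barrier of `C[C@H:4]1[CH:8]=[C:6](OC(F)(F)F)[CH2:2][S:5]1(=O)=O>>C/[CH:4]=[CH:8]/[C:6](OC(F)(F)F)=[CH2:2].O=[S:5]=O`, and what does the top of its path look like?

The forecaster reasoned that this five-membered ring would give up its sulfur atom as sulfur dioxide in one event, with both carbon-sulfur bonds stretching in that same event. As drawn, from left to right, this step is a cheletropic loss of sulfur dioxide from a 3-sulfolene to a diene. The ring as drawn holds C4, C8, C6, C2 and S5, and S5 carries two oxygen atoms. C4-S5 and C2-S5 break, C8-C6 drops to a single bond, and C4-C8 and C6-C2 each rise to a double bond. No new bond to a fresh partner appears, and the forecaster pictured the transition state as reached purely by stretching the two carbon-sulfur bonds. It reasoned that the electron count of the ring would allow the motion of the termini, and it expected that this would keep the barrier in check. The trifluoromethoxy group sits on C6, away from both breaking bonds. The forecaster judged that this group would have a small net effect on the barrier.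

C4 carries a methyl group, and C2 is an unsubstituted methylene. The forecaster reasoned that the alkyl group would stabilise the character developing at C4 as its bond to sulfur lengthened. C4-S5 should therefore be the longer of the two carbon-sulfur bonds at the transition state, and C2-S5 should be the shorter. The forecaster argued that both bonds would need substantial elongation before the pi system spread out, and it concluded that the transition state should be central.

Now to the calculation, starting at the methyl-bearing carbon. Along the path it has C4-S5 measuring 1.86 Å at the reactant end of the path and then C4-S5 measuring 2.42 Å at the transition state. The forecast of 2.50 Å for C4-S5 came out 0.08 Å too long, which counts as a hit. The methylene end of the ring comes next, with C2-S5 measuring 1.84 Å at the reactant end of the path and then C2-S5 measuring 2.19 Å at the transition state. The forecast of 2.30 Å for C2-S5 came out 0.11 Å too long, which counts as a hit. The path has a single stage. Its saddle point is characterised by a single imaginary frequency of 268i cm-1. Of the stretching of the two breaking bonds in the imaginary mode, C4-S5 makes up 43%, and of the stretching of the two breaking bonds in the imaginary mode, C2-S5 makes up 57%.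

The next question is how far the bonds have changed, and here by bond order is meant the Wiberg bond order in the IAO basis, by charge the IAO charge, at B3LYP-D3(BJ)/def2-SVP. The two breaking bonds appear as C4-S5 with a bond order of 0.29 at the transition state and C2-S5 with a bond order of 0.42. The carbon chain shows C4-C8 with a bond order of 1.39, C6-C2 with a bond order of 1.29 and C8-C6 with a bond order of 1.45. On the sulfur atom the computed values are S5 with a charge of 1.90 e at the reactant end of the path and then S5 with a charge of 1.52 e at the transition state. The methyl-bearing carbon has C4 with a charge of -0.27 e at the reactant end of the path and then C4 with a charge of -0.12 e at the transition state. The methylene carbon has C2 with a charge of -0.47 e at the reactant end of the path and then C2 with a charge of -0.40 e at the transition state. C4-S5 has covered 60% of the way to its product bond order, and C2-S5 has covered 46% of the way to its product bond order. On average the two breaking bonds stand at 53% of their change in bond order. The blind forecast that the transition state would be central holds: this is a central transition state.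

The energies remain. Here energies are given in electronic energy at ωB97M-V/def2-TZVP//B3LYP-D3(BJ)/def2-SVP in the gas phase, unless something else is named, and a barrier is counted from the reactant at its lowest located minimum. The whole step comes with a reaction energy of 14.2 kcal/mol in electronic energy between the separate, relaxed molecules of the two sides at ωB97M-V/def2-TZVP//B3LYP-D3(BJ)/def2-SVP in the gas phase. The climb to the top of the path comes out as a barrier of 32.3 kcal/mol in electronic energy above the reactant at its lowest located minimum at ωB97M-V/def2-TZVP//B3LYP-D3(BJ)/def2-SVP in the gas phase. The blind forecast of 32.0 kcal/mol for the barrier in electronic energy above the reactant at its lowest located minimum at ωB97M-V/def2-TZVP//B3LYP-D3(BJ)/def2-SVP in the gas phase came out 0.3 kcal/mol too low, which counts as a hit.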